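Which atoms make up the ring in this step, and what happens to each bond in it?

The ring of atoms in which the bonds change can be read off the reaction as drawn: `FC(F)(F)[C:5]#[N+:2][O-:7].CC[C:6]#[C:3]C(=O)OC>>CC[c:6]1[o:7][n:2][c:5](C(F)(F)F)[c:3]1C(=O)OC`. As drawn, from left to right, this step is a 1,3-dipolar cycloaddition of a nitrile oxide to an alkyne.

The nitrile oxide is `[O-:7][N+:2]#[C:5]C(F)(F)F`, a chain of three atoms, C5, N2 and O7. C5 is triple-bonded to N2, which carries a formal positive charge, and O7 carries a formal negative charge. The trifluoromethyl group stands on C5. The alkyne is `CC[C:6]#[C:3]C(=O)OC`, with a triple bond between C6 and C3. C6 bears an ethyl group and C3 a methyl ester group. The product side holds one molecule, `CC[c:6]1[o:7][n:2][c:5](C(F)(F)F)[c:3]1C(=O)OC`, an isoxazole whose five-membered ring runs through C5, N2, O7, C6 and C3. Two bonds are new on the product side: C5-C3 joins the carbon of the nitrile oxide to the alkyne carbon with the ester group, and O7-C6 joins the oxygen to the alkyne carbon with the ethyl group. The new C5-C3 bond places the trifluoromethyl group and the ester group on adjacent ring carbons. No link between two atoms is gone altogether. As drawn, C5-N2 is a triple bond on the reactant side and a double bond on the product side, and C3-C6 is a triple bond on the reactant side and a double bond on the product side. The formal charges on N2 and O7 are absent from the product.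

A single level serves throughout, B3LYP-D3(BJ)/def2-SVP in the gas phase, for geometries and harmonic frequencies too; a reaction energy here is the product side's energy less the reactant side's, taken between the separate, relaxed molecules of the two sides; the class is one in which two molecules become one. A correction of +4.3 kcal/mol leads from this step's reaction energy of -92.2 kcal/mol in electronic energy to -87.9 kcal/mol with zero-point energy. Zero-point energy is what vibrations hold even at absolute zero; where two molecules join, part of their translation and rotation turns into new vibrations, which add to the product side's zero-point energy. For the 22,029 computed steps of whatever class in which two molecules become one, the largest with 28 non-hydrogen atoms, the median correction is +4.5 kcal/mol, four in five from +3.4 kcal/mol to +5.6 kcal/mol; for a similar step of a class not counted here: add 4.5 kcal/mol to its electronic reaction energy; margin 1.1 kcal/mol. That count is mostly of cycloadditions, though, and a whole class of any kind can lie outside its margin. In this class by itself 231 steps are counted: a median correction of +4.7 kcal/mol, with four in five from +3.9 kcal/mol to +5.1 kcal/mol; this step lies inside that range. The reaction energy with zero-point energy of a further step of this class is estimated by its electronic reaction energy plus 4.7 kcal/mol, the margin being 0.8 kcal/mol, as far as that range reaches from the median; neither margin says how accurate a reaction energy is at this level: each measures the spread of the correction. Worked on this step, the rule by the count of molecules gives -87.7 kcal/mol; computed: -87.9 kcal/mol; 0.2 kcal/mol apart, inside the count's margin of 1.1 kcal/mol. By the class's rule the estimate is -92.2 kcal/mol plus 4.7 kcal/mol, or -87.5 kcal/mol: a gap of 0.4 kcal/mol to the computed -87.9 kcal/mol, inside that rule's margin of 0.8 kcal/mol; of the two the rule by the count of molecules lands nearer.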